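Exam question: follow this step from the reactant to the products and state where the transition state lies, how the bonds change in sequence and how high the barrier is.

Answer. In `O=[C:8]([CH:4]=[N+:3]=[N-:5])[CH2:9]c1ccoc1` the carbon C4 carries one hydrogen and the diazo group, with N3 bonded to C4 and N5 at the outer end. N3 is drawn with a positive formal charge and N5 with a negative one. C4 is bonded to the carbonyl carbon C8, whose oxygen bears no label. C8 is also bonded to the methylene carbon C9, and C9 carries the furan ring. The reaction as drawn is `O=[C:8]([CH:4]=[N+:3]=[N-:5])[CH2:9]c1ccoc1>>[N:5]#[N:3].O=[C:8]=[CH:4][CH2:9]c1ccoc1`. As drawn, from left to right, this step is a Wolff rearrangement.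

Comparing the two sides, C9-C4 forms, C9-C8 breaks and C4-N3 breaks. C9 thus moves from C8 to C4 with the furan ring still on it. On the product side the carbon chain runs from the furan ring through C9 and C4 to C8, where it had run through C9, C8 and C4 on the reactant side. C8-C4 rises to a double bond. N3 and N5 leave C4 as a molecule of dinitrogen, with N3-N5 rising from a double to a triple bond. C8 keeps its oxygen, and C4 keeps its hydrogen. The furan ring has no atom among the drawn changes.

For the calculation on this step, barriers are counted from the minimum at the reactant end of the path; unless something else is named they are given in electronic energy, in the gas phase, at B3LYP-D3(BJ)/def2-SVP. Bond orders are Wiberg bond orders in the IAO basis and charges are IAO charges. In the calculation the atoms to look at are C4, C8 and C9: at 3% of the stretch of the path in which the bonds change the electronic energy at B3LYP-D3(BJ)/def2-SVP in the gas phase is 16.2 kcal/mol above the minimum at the reactant end of the path, with C9-C4 at 2.51 Å (bond order 0.01), C9-C8 at 1.55 Å (0.92), C4-N3 at 1.48 Å (1.14).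

On the drawing, C4-N3 and C9-C8 are separate bonds at separate carbons, and C9-C4 shares one atom with each. Do these bonds change together or one after the other? Along the path C4-N3 changes before C9-C8, and along the path C9-C4 lags behind C4-N3. Along the path the bonds change in one stage. Bond by bond, C4-N3 reaches half of its change at 18% of the stretch of the path in which the bonds change, C9-C8 reaches half of its change at 55% of that stretch and C9-C4 reaches half of its change at 62% of that stretch.

Where does the transition state lie? The transition state lies at 34% of that stretch. Judged by how far the bond changes have come, the transition state is early.

How high is the barrier? The calculation gives a barrier of 43.0 kcal/mol in electronic energy above the minimum at the reactant end of the path at B3LYP-D3(BJ)/def2-SVP in the gas phase. Beside it stands a barrier of 34.8 kcal/mol in electronic energy above the minimum at the reactant end of the path at ωB97M-V/def2-TZVP//B3LYP-D3(BJ)/def2-SVP in the gas phase.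

Again the bonds to read are C4-N3, C9-C8 and C9-C4: at 34% of the stretch of the path in which the bonds change the electronic energy at B3LYP-D3(BJ)/def2-SVP in the gas phase is 43.0 kcal/mol above the minimum at the reactant end of the path, with C9-C4 at 2.25 Å (bond order 0.17), C9-C8 at 1.62 Å (0.76), C4-N3 at 2.09 Å (0.27). At 34% of that stretch the path is not yet at its end: the energy there lies 66.4 kcal/mol above the minimum at the product end of the path. For the whole step the calculation finds a reaction energy in electronic energy between the minima at the two ends of the path at B3LYP-D3(BJ)/def2-SVP in the gas phase that comes to -23.4 kcal/mol. With the geometries unchanged, a better level, ωB97M-V/def2-TZVP, gives this step a reaction energy of -34.3 kcal/mol.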